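`[CH:1]#[N+:4][CH2-:9].COC(OC)[CH:2]=[C:6](C)C>>COC(OC)[C@@H:2]1[CH2:9][N:4]=[CH:1][C:6]1(C)C`

`[CH:1]#[N+:4][CH2-:9].CC(C)(C)[CH:2]=[C:6](C)C>>CC(C)(C)[C@H:2]1[CH2:9][N:4]=[CH:1][C:6]1(C)C`

Read from left to right, both reactions drawn here are of one class: each is a 1,3-dipolar cycloaddition of a nitrile ylide to an alkene.

Same in both: the nitrile ylide, a chain of three atoms. C1 is a terminal carbon with one hydrogen, triply bonded to N4; N4 carries the formal plus charge; C9 is a methylene end with the formal minus charge. The alkene core is also shared: C2 and C6 are the double-bonded pair, C6 carries two methyl groups and C2 carries one hydrogen. For both reactions, C1-C6 forms and C9-C2 forms, and C6-C2 drops to a single bond. No bond is drawn as breaking outright.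

The one change is the remaining group on C2. In the dimethoxymethyl member it is a carbon with one hydrogen and two methoxy groups; in the tert-butyl member it is a carbon with three methyl groups. Either way the group sits directly on a reacting atom, one that takes on a new bond, and none of its own bonds changes in the drawing.

Each product is a five-membered ring with one nitrogen, and its carbon-nitrogen link is drawn double. The varied group stays on C2, now a ring carbon bonded to C9 and C6, and drawn as a stereocentre. The two methyl groups stay on C6.

Both members' barriers are counted from the separated molecules; gaps of 1.0 kcal/mol or less are left uncalled; every barrier below is an electronic energy at B3LYP-D3(BJ)/def2-SVP; each structure is the one optimised in the gas phase, with the solvent model added by a single-point calculation.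

In the gas phase the calculation gives 5.2 kcal/mol for the dimethoxymethyl member and 9.1 kcal/mol for the tert-butyl member: the dimethoxymethyl member has the lower barrier, by 3.9 kcal/mol.

For the dimethoxymethyl member the barrier in a conductor-like polarizable continuum model of acetonitrile is 7.2 kcal/mol, for the tert-butyl member it is 11.6 kcal/mol: the two lie 4.4 kcal/mol apart, and the dimethoxymethyl member has the lower barrier.

Between the gas phase and the conductor-like model of acetonitrile the two barriers move by +2.0 kcal/mol (the dimethoxymethyl member) and +2.5 kcal/mol (the tert-butyl member); the tert-butyl member's barrier less the dimethoxymethyl member's makes a gap of +3.9 kcal/mol before the change and of +4.4 kcal/mol after, a move of 0.5 kcal/mol.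

Across 128 counted pairs of 130 reactions in this class, a gap moves by 0.5 kcal/mol in the median where a barrier moves by 2.0 kcal/mol (sizes alone), and by 1.0 kcal/mol or less in eight pairs of ten; of the 94 pairs with a called gap in the gas phase the order is the same in the conductor-like model of acetonitrile for 87, the other way round for none and too close to call for 7; this pair is one of those counted.

When a further pair of the class is taken up, the gap in the conductor-like model of acetonitrile is usually found within 1.0 kcal/mol of the gap in the gas phase; against a gap's 0.5 kcal/mol, a barrier's own median move is 2.0 kcal/mol: twice as much or more; these numbers leave aside how near the continuum model comes to the truth.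

Worked on this pair: a move of 0.5 kcal/mol, within the allowance of 1.0 kcal/mol; and the order stands: the lower barrier is the dimethoxymethyl member's in the gas phase and in the conductor-like model of acetonitrile.

How often such an estimate holds was counted on some computed cases of the class; for further cases it may hold less often.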